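The forecaster could see the drawn structures, the list of bonds that change, and the method that was going to be applied. It could see no energy, no distance and no bond order. Here is what the drawing offers. The starting material is `C/C=C(\C)CN(C)N`, with labels `C/[CH:9]=[C:3](\C)[CH2:7][N:4](C)[NH2:1]`. A terminal nitrogen, N1, carries the hydrogen H1 and is joined to a second nitrogen, N4, which bears a methyl group. N4 is joined to the methylene carbon C7, and from there the allyl unit runs through C3 to C9. The products are the alkene `[CH2:7]=[C:3](C)[CH2:9]C` and the diazene `[H]/[N:1]=[N:4]/C`. To get from one side to the other, N1-H1 breaks, C9-H1 forms and C7-N4 breaks. In the drawing, the double bond moves over from C3-C9 to C7-C3, and the two nitrogens end up doubly bonded. The six reacting atoms N1, H1, C9, C3, C7 and N4 close a ring at the transition state.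

From this the forecaster reasoned toward a barrier. It thought that the new double bond between the nitrogens would pull the fragmentation along. It expected the methyl group on N4 to help that bond develop, and it expected the methyl group on C3 to steady the allyl unit as the carbon-nitrogen bond lengthens. The methyl group on C9 was thought to make hydrogen delivery a little more costly. The forecaster assumed that the charges would stay small in a cyclic shift of this kind, so it expected a moderate climb. On the geometry, the forecaster argued that the diazene should be a good sink, so the bond changes should keep pace with one another. It pictured the hydrogen roughly midway between N1 and C9, with the bond to N1 stretched accordingly. It expected the carbon-nitrogen bond to be clearly elongated beyond an ordinary single bond. With neither change running away from the other, the saddle point should sit midway between starting material and products.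

Now to the calculation, geometry to begin with. In the starting material the optimised structure has N1-H1 measuring 1.03 Å at the reactant end of the path, and the saddle point shows N1-H1 measuring 1.24 Å at the transition state. For this hydrogen, the forecast of 1.35 Å for N1-H1 was 0.11 Å too long, which counts as a hit. The partner bond on the carbon side is C9-H1 measuring 1.48 Å. The bond that lets the diazene go starts as C7-N4 measuring 1.46 Å at the reactant end of the path and appears at the saddle point as C7-N4 measuring 2.30 Å at the transition state. The forecast of 2.10 Å for C7-N4 was 0.20 Å too short.

How far each bond has come is a matter of bond orders, and a word on terms is needed: by bond order is meant the Wiberg bond order in the IAO basis, by charge the IAO charge, at B3LYP-D3(BJ)/def2-SVP. For the hydrogen transfer, N1-H1 has covered 41% of the way to its product bond order at the transition state, and C9-H1 has covered 38% of the way to its product bond order. For the carbon-nitrogen bond, C7-N4 has covered 68% of the way to its product bond order. The breaking of C7-N4 thus runs ahead of the hydrogen transfer, against the forecaster's guess that the two would keep pace. Side by side, the bond order of C7-N4 at the transition state, 0.32, is smaller than that of N1-H1, 0.55. The skeleton of the ring has C7-C3 with a bond order of 1.53 at the transition state, C3-C9 with a bond order of 1.31 and N4-N1 with a bond order of 1.46. Over the whole set, on average the three forming and breaking bonds stand at 49% of their change in bond order, and the calculation assigns a synchronicity of 0.80 at the transition state. As to where the saddle point lies along the way, the blind forecast that the transition state would be central holds: this is a central transition state.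

That leaves the energies. The convention is this: the level is ωB97M-V/def2-TZVP//B3LYP-D3(BJ)/def2-SVP in the gas phase and the energies are given in electronic energy, unless something else is named; a barrier is counted from the minimum at the reactant end of the path. Across the step the computed balance is a reaction energy of 12.2 kcal/mol in electronic energy between the minima at the two ends of the path at ωB97M-V/def2-TZVP//B3LYP-D3(BJ)/def2-SVP in the gas phase. The climb to the six-membered saddle point is a barrier in electronic energy above the minimum at the reactant end of the path at ωB97M-V/def2-TZVP//B3LYP-D3(BJ)/def2-SVP in the gas phase that comes to 52.0 kcal/mol. Against that figure, the blind forecast of 28.0 kcal/mol for the barrier in electronic energy above the minimum at the reactant end of the path at ωB97M-V/def2-TZVP//B3LYP-D3(BJ)/def2-SVP in the gas phase was 24.0 kcal/mol too low.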